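What does the transition state of `C/[CH:1]=[N:2]/O.C[O:5][CH2:4]O>>C[O:5][CH:1](C)[N:2](O)[CH2:4]O` look like, and how high is its barrier?

Let us begin with what a forecaster could see before any result came in, and what stayed hidden. It had the structures, the list of bonds that change, the level and the medium. It had no number at all: no length, no energy, no charge. You can stand where it stood. Partner A is `C[O:5][CH2:4]O`, which bears C4 and O5, and partner B is `C/[CH:1]=[N:2]/O`, which bears C1 and N2. Read the labels off the drawing. In partner A, C4 carries a hydroxyl group and O5, and O5 carries a methyl group. In partner B, C1 carries a methyl group and is double-bonded to N2, and N2 carries a hydroxyl group. In the product, C1 holds the methoxy group beside its methyl group, and N2 holds C4 beside its hydroxyl group. Two bonds form and one breaks: the new bond C4-N2 forms, the new bond O5-C1 forms, and C4-O5 breaks. C1-N2 drops to a single bond. The reacting atoms C4, O5, C1 and N2 form a ring of four atoms at the transition state.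

Now follow the forecaster's reasoning. The forecaster reasoned that the four centres would have to pass through an arrangement with poor orbital overlap. The forecaster thought that the hydroxyl lone pair on C4 could soften this. The forecaster inferred a single barrier figure from these two influences. The forecaster argued that the same lone pair could stabilise positive charge on C4 during the departure of O5, so the cleavage of C4-O5 should run ahead. The forecaster assumed that the methyl group on C1 would slightly raise the electron density at that carbon, so O5-C1 should still be long at the transition state. The forecaster concluded that the transition state would be central because the breaking of C4-O5 would be advanced and the making of O5-C1 would not.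

Now to the calculation, one item after the other, beginning with the saddle point itself. The optimised structure is a saddle point with a single imaginary frequency of 416i cm-1, and of the stretching of the three forming and breaking bonds in the imaginary mode, C4-O5 makes up 62%.

Take the breaking bond next. The path opens with C4-O5 measuring 1.41 Å at the reactant end of the path, and the saddle point has C4-O5 measuring 2.11 Å at the transition state. The forecast of 2.02 Å for C4-O5 is 0.09 Å shorter than the calculated value and counts as a hit.

Turn to the new bond at the oxime carbon. The path ends with O5-C1 measuring 1.40 Å at the product end of the path, and the saddle point has O5-C1 measuring 1.54 Å at the transition state. The forecast of 2.25 Å for O5-C1 is 0.71 Å longer than the calculated value.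

The nitrogen side of the ring remains. There the saddle point has C4-N2 measuring 2.48 Å, and the product end has C4-N2 measuring 1.45 Å at the product end of the path.

The charges are IAO charges and the bond orders are of Wiberg's kind, in the IAO basis, at B3LYP-D3(BJ)/def2-SVP. With that scale in hand, ask how far each bond has come. The saddle point carries an O5-C1 bond order of 0.72 at the transition state, a C4-O5 bond order of 0.28 and a C4-N2 bond order of 0.31. The drawn double bond stands at a C1-N2 bond order of 1.22. Expressed as progress, O5-C1 has made 75% of its change in bond order, and C4-O5 has made 71% of its change in bond order. C4-N2 has made 31% of its change in bond order. The three forming and breaking bonds have made 59% of their change in bond order on average. The blind forecast that the transition state would be central holds: this is a central transition state. Along the path the bonds change in one stage.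

Charge shifts between the partners as well: partner A has given up 0.21 e of charge at the transition state, and partner B has taken up 0.21 e of charge at the transition state. N2 carries -0.13 e on N2 at the reactant end of the path and then -0.37 e on N2 at the transition state. For the frontier orbitals of the two partners, the gap from the HOMO of partner B to the LUMO of partner A at B3LYP-D3(BJ)/def2-SVP, 7.9 eV, is larger than the gap from the HOMO of partner A to the LUMO of partner B at B3LYP-D3(BJ)/def2-SVP, 7.5 eV.

That leaves the energies. The level is M06-2X/def2-TZVP//B3LYP-D3(BJ)/def2-SVP in the gas phase and the energies are given in electronic energy, unless something else is named; a barrier is counted from the complex of the two partners. A first look splits the climb into its parts. The 66.8 kcal/mol of electronic energy to distort partner A, the 24.3 kcal/mol of electronic energy to distort partner B and the electronic interaction energy of -22.6 kcal/mol between them add up to the barrier of 68.5 kcal/mol in electronic energy above the separated molecules at B3LYP-D3(BJ)/def2-SVP in the gas phase. For the balance of the whole step, the calculation arrives at a -7.2 kcal/mol reaction energy in electronic energy between the minima at the two ends of the path at M06-2X/def2-TZVP//B3LYP-D3(BJ)/def2-SVP in the gas phase. The climb itself comes out as a barrier in electronic energy above the complex of the two partners at M06-2X/def2-TZVP//B3LYP-D3(BJ)/def2-SVP in the gas phase that comes to 81.0 kcal/mol. The blind forecast of 44.0 kcal/mol for the barrier in electronic energy above the complex of the two partners at M06-2X/def2-TZVP//B3LYP-D3(BJ)/def2-SVP in the gas phase lies 37.0 kcal/mol under the calculated value.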